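Bonds first: in `CC(C)(C)C[CH:9]=[O+:1][BH-:6](C)C>>CC(C)(C)C[CH2:9][O:1][B:6](C)C`, H6-C9 forms and B6-H6 breaks.

The step drawn here, read from left to right, is a hydride shift from boron to carbon in the Lewis adduct of a borane and a carbonyl compound.

What is the reactant? It is one molecule, `C[BH-:6](C)[O+:1]=[CH:9]CC(C)(C)C`, with oxygen O1 standing between boron and carbon. On one side of O1 is B6, which carries two methyl groups and H6. B6 has four bonds in all and bears a formal negative charge. On the other side is C9, joined to O1 by a double bond, and O1 bears the formal positive charge.

What sits at C9? This carbon is the aldehyde carbon of the adduct. It carries one hydrogen of its own and a methylene group, and that methylene group is bonded to a tert-butyl group.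

Between which atoms does H6 pass? H6 starts on B6 and ends on C9, and these two atoms are each bonded to O1 in the reactant. Both remain bonded to O1 in the product, so the chain of B6, O1 and C9 stays in one piece.

What happens at the oxygen? C9-O1 drops to a single bond. B6-O1 is drawn as a single bond on both sides of the arrow. The two methyl groups on B6 and the tert-butyl group keep their bonds as drawn.

What is new in the product? In `C[B:6](C)[O:1][CH2:9]CC(C)(C)C`, C9 bears two hydrogens, the former H6 among them, and B6 has three bonds, to two methyl groups and O1. The formal charges are gone.

Barriers from the reactant at its lowest located minimum, in electronic energy, in the gas phase, on geometries optimised at B3LYP-D3(BJ)/def2-SVP. At M06-2X/def2-TZVP this step's barrier is 12.7 kcal/mol, at ωB97M-V/def2-TZVP 12.7 kcal/mol: a move by 0.0 kcal/mol. Its class, 120 steps computed alike, has a median of 0.0 kcal/mol for that change, with eight of ten from -0.3 kcal/mol to +0.4 kcal/mol: this step lies inside that span. Between M06-2X/def2-TZVP and ωB97M-V/def2-TZVP the class's median move is small, 0.0 kcal/mol: on a next step of this class computed alike it is the allowance that counts: 0.4 kcal/mol around the barrier at M06-2X/def2-TZVP with the median added, as in eight of ten or more of these steps. For this step the sum is 12.7 kcal/mol and the barrier at ωB97M-V/def2-TZVP 12.7 kcal/mol: 0.0 kcal/mol apart, within the allowance; with nothing added the two barriers lie 0.0 kcal/mol apart; this step is one of the 120 steps counted.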